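Notes to self, drawings first. The hydrogen member is `[CH2:7]=[CH:1][CH:6]=[CH2:3].FC[CH:2]=[O:4]>>FC[C@@H:2]1[CH2:7][CH:1]=[CH:6][CH2:3][O:4]1`. The methoxymethyl member is `COC/[CH:3]=[CH:6]/[CH:1]=[CH2:7].FC[CH:2]=[O:4]>>COC[C@H:3]1[CH:6]=[CH:1][CH2:7][C@H:2](CF)[O:4]1`. The aldehyde is the same in both and carries its fluoromethyl group on C2. C3 is a diene terminus: it bears a hydrogen in one member and a methoxymethyl group in the other, and that is the whole change. So the varied group sits directly on an atom that takes a new bond. C3-O4 forms, C7-C2 forms, and a six-membered ring closes. C1-C6 rises to a double bond, and C1-C7, C3-C6 and C2-O4 drop to single bonds.

The forecaster reasoned that the methoxymethyl group would donate weakly to the diene through its carbon. It reasoned that this would bring the diene's filled frontier orbital closer to the empty orbital of the aldehyde. The ether oxygen should pull some density back, but the net effect should still be donation. A trans group on C3 should stand clear of the incoming aldehyde. The ether oxygen might also lean toward the aldehyde and add a small electrostatic stabilization. The forecaster concluded that the methoxymethyl member would have the lower barrier, and it guessed a size for the gap.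

For the energies, unless the sentence names something else, read every energy as electronic energy at ωB97M-V/def2-TZVP on geometries from B3LYP-D3(BJ)/def2-SVP in the gas phase and every barrier as measured from the separated molecules. On the computed sign of the effect, the blind forecast that the methoxymethyl member would have the lower barrier holds: the barrier in electronic energy above the separated molecules at ωB97M-V/def2-TZVP//B3LYP-D3(BJ)/def2-SVP in the gas phase for the hydrogen member, 24.0 kcal/mol, is higher than that for the methoxymethyl member, 21.4 kcal/mol. As for its size, the blind forecast of 1.5 kcal/mol for the gap by which the methoxymethyl member would lie below the other, both barriers taken in electronic energy above the separated molecules at ωB97M-V/def2-TZVP//B3LYP-D3(BJ)/def2-SVP in the gas phase, came out 1.1 kcal/mol too small, which counts as a hit. Put as one computed difference, the barrier in electronic energy above the separated molecules at ωB97M-V/def2-TZVP//B3LYP-D3(BJ)/def2-SVP in the gas phase of the methoxymethyl member lies 2.6 kcal/mol below that of the hydrogen member.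

Now each member's transition state, exo in both, with the reacting atoms in a ring of six. The group sits on C3. The bond to ask about there is C3-O4, and then C7-C2. The bond orders are of Wiberg's kind, in the IAO basis, at B3LYP-D3(BJ)/def2-SVP. Setting the two members side by side, the two members are about the same in the mean share of their change in bond order that the two forming bonds have made, the share of its change in bond order that C7-C2 has made and the share of its change in bond order that C3-O4 has made, all at the transition state. Inside the substituted member, at the transition state of the methoxymethyl member, C7-C2 is further along than C3-O4. On how evenly the two bonds change, the synchronicity at the transition state of the methoxymethyl member, 0.78, is smaller than that at the transition state of the hydrogen member, 0.86.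

The path ends at the rings `FC[C@@H]1CC=CCO1` and `COC[C@H]1C=CC[C@H](CF)O1`. For that end point, the reaction energy in electronic energy between the separate, relaxed molecules of the two sides at ωB97M-V/def2-TZVP//B3LYP-D3(BJ)/def2-SVP in the gas phase for the hydrogen member, -29.8 kcal/mol, and that for the methoxymethyl member, -30.8 kcal/mol, are about the same.

Last, the other set of barriers in the calculation: the barrier in electronic energy above the separated molecules at B3LYP-D3(BJ)/def2-SVP in the gas phase for the methoxymethyl member, 15.0 kcal/mol, is lower than that for the hydrogen member, 18.1 kcal/mol.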